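`O=c1o[cH:6][cH:2][cH:4][c:8]1C(F)(F)F.COB(OC)[C:9]#[CH:5]`

Two bonds have to be made, C8-C5 and C6-C9, in `O=c1o[cH:6][cH:2][cH:4][c:8]1C(F)(F)F.COB(OC)[C:9]#[CH:5]>>COB(OC)[C:9]1=[CH:5][C@:8]2(C(F)(F)F)C(=O)O[C@H:6]1[CH:2]=[CH:4]2`. As drawn, from left to right, this step is a Diels-Alder reaction of a 2-pyrone with an alkyne.

What is the first molecule? `O=c1o[cH:6][cH:2][cH:4][c:8]1C(F)(F)F` is a six-membered ring of five carbons and one oxygen. The ring oxygen is bonded to the unlabelled carbonyl carbon and to C6. From C6 the ring runs through C2 and C4 to C8, and C8 is bonded to the carbonyl carbon.

What sits at the ring carbons? C6 bears a hydrogen and the ring oxygen. C8 bears the trifluoromethyl group and has no hydrogen. C2 and C4 each bear one hydrogen.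

What is the second molecule? `COB(OC)[C:9]#[CH:5]` has the triple bond C5-C9. C9 carries a boron atom with two methoxy groups, and C5 carries a hydrogen.

Which end of the alkyne meets which end of the pyrone? C5, the end with the hydrogen, bonds to C8, the carbon with the trifluoromethyl group. C9, the end with the boron, bonds to C6, the carbon next to the ring oxygen.

Does any bond have to be broken? As drawn, none does: the other changes are changes of order. In the pyrone, C8-C4 and C2-C6 are drawn double and C4-C2 single. C8-C4 drops to a single bond, C2-C6 drops to a single bond, and C4-C2 rises to a double bond. C5-C9, triple in the alkyne, is double in the product.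

What is new in the product? `COB(OC)[C:9]1=[CH:5][C@@:8]2(C(F)(F)F)[CH:4]=[CH:2][C@@H:6]1OC2=O` holds a new six-membered ring of carbon atoms, and the carbonyl carbon and the ring oxygen now form a bridge between C8 and C6. C8 and C6 each bear four single bonds, and the boron atom stands on a ring carbon of the C5-C9 double bond.

B3LYP-D3(BJ)/def2-SVP for energies, geometries and harmonic frequencies alike, ideal gases at 298.15 K and 1 atm each; in this class two molecules meet at the saddle point, and barriers count from the separated molecules. From electronic to Gibbs free energy a barrier adds three changes: zero-point energy, thermal enthalpy, and entropy times minus the temperature. In electronic energy 14.5 kcal/mol, in free energy 28.6 kcal/mol: this reaction's correction comes to +14.1 kcal/mol. By itself the entropy term is +13.8 kcal/mol: two molecules that moved freely are one unit at the saddle point, and that motion is now vibration.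

Over 157 counted reactions of the class: a median of +13.5 kcal/mol, +12.4 kcal/mol to +14.8 kcal/mol for four in five; here it lies inside that range. For a further reaction of the class: its electronic barrier plus 13.5 kcal/mol, margin 1.3 kcal/mol: enough in at least four of five counted reactions. This reaction's own sum, 28.0 kcal/mol, misses the computed 28.6 kcal/mol by 0.6 kcal/mol: inside the margin.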